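Start with what the drawing of `C1CC([C@@H:9]([CH2:6][CH:1]=[CH2:5])[CH:7]=[CH2:3])C1` shows. C9 is a stereocentre that carries three carbon groups: a cyclobutyl ring, a vinyl group made of C7 and C3, and an allyl group in which C6 is the methylene, C1 the inner alkene carbon and C5 the terminal one. Both alkenes are plain terminal ones, with nothing but hydrogen on C3 and C5. The four-membered ring hangs on C9 and takes no part in the bond changes.

Follow the chain C3, C7, C9, C6, C1, C5 and the two free alkene ends stand at its two extremes. If those ends join, C5-C3 forms. To keep every carbon at four bonds, C6-C9 breaks. C1-C6 rises to a double bond and C9-C7 rises to a double bond, while C5-C1 drops to a single bond and C7-C3 drops to a single bond. The outcome is `C1CC(/[CH:9]=[CH:7]\[CH2:3][CH2:5][CH:1]=[CH2:6])C1`, where the cyclobutyl group now sits on an internal alkene carbon, C9, and a new terminal alkene ends at C6. At the saddle point the reacting atoms form a ring of six atoms, in the chair shape.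

One carbon-carbon single bond and two alkenes stand on each side of the arrow. How high is the climb between them, and how does the number depend on the level named with it? A convention comes before any value: barriers are counted from the reactant at its lowest located minimum; unless something else is named they are given in electronic energy, in the gas phase, at B3LYP-D3(BJ)/def2-SVP.

On its own geometries, the step has a barrier in electronic energy above the reactant at its lowest located minimum at B3LYP-D3(BJ)/def2-SVP in the gas phase that comes to 32.0 kcal/mol. Across the arrow, the computed result is a reaction energy in electronic energy between the separate, relaxed molecules of the two sides at B3LYP-D3(BJ)/def2-SVP in the gas phase that comes to -1.4 kcal/mol.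

Every other level here is a single point on those same optimised structures. Take the plain version with the small basis set to begin with: set against B3LYP-D3(BJ)/def2-SVP, B3LYP/6-31G(d)//B3LYP-D3(BJ)/def2-SVP raises the barrier, counted from the reactant at its lowest located minimum, by 2.2 kcal/mol, both in electronic energy in the gas phase. The value itself is a barrier in electronic energy above the reactant at its lowest located minimum at B3LYP/6-31G(d)//B3LYP-D3(BJ)/def2-SVP in the gas phase that comes to 34.2 kcal/mol, and with it goes a reaction energy in electronic energy between the separate, relaxed molecules of the two sides at B3LYP/6-31G(d)//B3LYP-D3(BJ)/def2-SVP in the gas phase that comes to -2.5 kcal/mol.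

Next, what does the triple-zeta basis set give? The step now shows a barrier in electronic energy above the reactant at its lowest located minimum at B3LYP-D3(BJ)/def2-TZVP//B3LYP-D3(BJ)/def2-SVP in the gas phase that comes to 32.0 kcal/mol. As for the difference, set against B3LYP-D3(BJ)/def2-SVP, B3LYP-D3(BJ)/def2-TZVP//B3LYP-D3(BJ)/def2-SVP moves the barrier, counted from the reactant at its lowest located minimum, by 0.0 kcal/mol, which counts as about the same, both in electronic energy in the gas phase. For the two sides of the arrow the calculation finds a reaction energy in electronic energy between the separate, relaxed molecules of the two sides at B3LYP-D3(BJ)/def2-TZVP//B3LYP-D3(BJ)/def2-SVP in the gas phase that comes to -1.4 kcal/mol.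

The remaining level keeps the triple-zeta basis set and brings in a different functional. Here the rearrangement has a barrier in electronic energy above the reactant at its lowest located minimum at ωB97X-D/def2-TZVP//B3LYP-D3(BJ)/def2-SVP in the gas phase that comes to 38.6 kcal/mol, alongside a reaction energy in electronic energy between the separate, relaxed molecules of the two sides at ωB97X-D/def2-TZVP//B3LYP-D3(BJ)/def2-SVP in the gas phase that comes to -0.9 kcal/mol. For the climb, set against B3LYP-D3(BJ)/def2-SVP, ωB97X-D/def2-TZVP//B3LYP-D3(BJ)/def2-SVP raises the barrier, counted from the reactant at its lowest located minimum, by 6.6 kcal/mol, both in electronic energy in the gas phase.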